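Which alkene carbon ends up on the oxygen of this dipole, and how high is the barrier for each way of adding?

Start with what is drawn. The first partner is `C=C/[CH:2]=[N+:3](/C)[O-:5]`. Its C2 carries a vinyl group and one hydrogen, its N3 next door carries a methyl group and the formal positive charge, and O5 bears the formal negative charge. The second partner is `CC[C:1](C)=[CH2:9]`. Here C1 carries a methyl group and an ethyl group, while C9 is a methylene end. The reacting ends of the first partner are C2 and O5, and those of the second are the two carbons of the double bond.

Now the fork. Two bonds form on every path, and the choice is which alkene carbon goes where. One way, C2-C1 and O5-C9 form. That is the substituted carbon at carbon regiochemistry, drawn for its exo form here: `C=C/[CH:2]=[N+:3](/C)[O-:5].CC[C:1](C)=[CH2:9]>>C=C[C@@H:2]1[N:3](C)[O:5][CH2:9][C@@:1]1(C)CC`. The other way, C2-C9 and O5-C1 form. That is the substituted carbon at oxygen regiochemistry, drawn for its endo form here: `C=C/[CH:2]=[N+:3](/C)[O-:5].CC[C:1](C)=[CH2:9]>>C=C[C@H:2]1[N:3](C)[O:5][C@@:1](C)(CC)[CH2:9]1`. Either way C2-N3 drops to a single bond and so does the bond between C1 and C9, all in one reaction step. Each regiochemistry has an exo and an endo form, named by the methyl group on the alkene, which makes four paths from the same two molecules. The exo substituted carbon at carbon path gives `C=C[C@@H]1N(C)OC[C@@]1(C)CC`, the endo substituted carbon at oxygen path gives `C=C[C@@H]1C[C@](C)(CC)ON1C`, the exo substituted carbon at oxygen path gives `C=C[C@H]1C[C@](C)(CC)ON1C`, and the endo substituted carbon at carbon path gives `C=C[C@H]1N(C)OC[C@@]1(C)CC`.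

From the structures one would expect the regiochemistry to count for more than the endo or exo form. The forecaster reasoned that C1 would bond to O5 with less trouble than to C2. It reasoned that O5 would be a small end, while forcing C2 onto C1 would pile the vinyl group, the nitrogen methyl and the two alkene alkyl groups into one corner. The forecaster argued that C2 would pair best with C9 on electronic grounds, and that C1 would be the end best matched to O5. The forecaster expected a small gap within each pair. The forecaster mistakenly thought that the exo form would keep the alkyl groups away from the nitrogen methyl and the vinyl group, but C1 carries both alkyl groups, so when its methyl is exo its ethyl is endo. The forecaster expected that the barriers would rise from the exo substituted carbon at oxygen path through the endo substituted carbon at oxygen path and the exo substituted carbon at carbon path to the endo substituted carbon at carbon path.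

Here the level is ωB97M-V/def2-TZVP//B3LYP-D3(BJ)/def2-SVP in the gas phase, energies are told in electronic energy and a barrier is measured from the separated molecules, save where something else is named. As to the sequence of the four paths, the blind forecast that the barriers would rise in the order the exo substituted carbon at oxygen path, the endo substituted carbon at oxygen path, the exo substituted carbon at carbon path and the endo substituted carbon at carbon path holds as far as the calculation tells them apart: in rising order of the barrier in electronic energy above the separated molecules at ωB97M-V/def2-TZVP//B3LYP-D3(BJ)/def2-SVP in the gas phase: the exo substituted carbon at oxygen path, 15.9 kcal/mol, and the endo substituted carbon at oxygen path, 16.0 kcal/mol, about the same; the exo substituted carbon at carbon path, 21.5 kcal/mol, and the endo substituted carbon at carbon path, 21.6 kcal/mol, about the same.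

The barrier in electronic energy above the separated molecules at ωB97M-V/def2-TZVP//B3LYP-D3(BJ)/def2-SVP in the gas phase of the exo substituted carbon at oxygen path and that of the endo substituted carbon at oxygen path lie 0.1 kcal/mol apart, which counts as about the same. The exo substituted carbon at oxygen path and the endo substituted carbon at oxygen path lie too close to name a winner. Across the two regiochemistries, the barrier in electronic energy above the separated molecules at ωB97M-V/def2-TZVP//B3LYP-D3(BJ)/def2-SVP in the gas phase of the exo substituted carbon at carbon path lies 5.6 kcal/mol above that of the exo substituted carbon at oxygen path. Likewise, the barrier in electronic energy above the separated molecules at ωB97M-V/def2-TZVP//B3LYP-D3(BJ)/def2-SVP in the gas phase of the endo substituted carbon at carbon path lies 5.7 kcal/mol above that of the exo substituted carbon at oxygen path. The whole series spans a range of 5.7 kcal/mol between the lowest and the highest value of the barrier in electronic energy above the separated molecules at ωB97M-V/def2-TZVP//B3LYP-D3(BJ)/def2-SVP in the gas phase in the series.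

What do the four saddle points look like? Bond orders are Wiberg bond orders in the IAO basis and charges are IAO charges, at B3LYP-D3(BJ)/def2-SVP. The first transition state has lengths of 2.22 Å for C2-C1 and 1.97 Å for O5-C9 at the transition state of the exo substituted carbon at carbon path, and O5-C9 and C2-C1 are about equally far along at the transition state of the exo substituted carbon at carbon path. The second transition state has lengths of 2.17 Å for C2-C9 and 2.09 Å for O5-C1 at the transition state of the endo substituted carbon at oxygen path, and C2-C9 and O5-C1 are about equally far along at the transition state of the endo substituted carbon at oxygen path. The third transition state has lengths of 2.17 Å for C2-C9 and 2.09 Å for O5-C1 at the transition state of the exo substituted carbon at oxygen path, and C2-C9 and O5-C1 are about equally far along at the transition state of the exo substituted carbon at oxygen path. The fourth transition state has lengths of 2.22 Å for C2-C1 and 1.97 Å for O5-C9 at the transition state of the endo substituted carbon at carbon path, and at the transition state of the endo substituted carbon at carbon path, O5-C9 and C2-C1 are about equally far along. Overall, the transition state is central in all four paths.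

Now the charges on the alkene carbons, where the calculation has C9 with a charge of -0.34 e at the transition state of the endo substituted carbon at oxygen path and C1 with a charge of 0.10 e. The other regiochemistry shows C1 with a charge of -0.02 e at the transition state of the exo substituted carbon at carbon path and C9 with a charge of -0.20 e. On the oxygen of the dipole, in rising order of the charge on O5 at the transition state: the endo substituted carbon at oxygen path, -0.45 e, and the exo substituted carbon at oxygen path, -0.45 e, about the same; the endo substituted carbon at carbon path, -0.40 e, and the exo substituted carbon at carbon path, -0.40 e, about the same.

Does the charge on O5 go along with the barrier?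

Among the four paths, in every pair that differs in both, the lower barrier in electronic energy above the separated molecules at ωB97M-V/def2-TZVP//B3LYP-D3(BJ)/def2-SVP in the gas phase goes with the more negative charge on O5 at the transition state.

Now the reaction energies. In rising order of the reaction energy in electronic energy between the separate, relaxed molecules of the two sides at ωB97M-V/def2-TZVP//B3LYP-D3(BJ)/def2-SVP in the gas phase: the exo substituted carbon at oxygen path, -33.3 kcal/mol, and the endo substituted carbon at oxygen path, -32.8 kcal/mol, about the same; the exo substituted carbon at carbon path, -26.7 kcal/mol, and the endo substituted carbon at carbon path, -25.9 kcal/mol, about the same.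

Does the reaction energy go along with the barrier here?

Among the four paths, in every pair that differs in both, the lower barrier in electronic energy above the separated molecules at ωB97M-V/def2-TZVP//B3LYP-D3(BJ)/def2-SVP in the gas phase goes with the lower reaction energy between the separate, relaxed molecules of the two sides.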